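Question: for the exchange `C=[CH:4]C.C[N:8](O)[C:7](N)=O>>C=[C:4](C)[N:8](C)O.N[CH:7]=O` between `C=CC` and `CN(O)C(N)=O`, how high is the barrier, how long are the changing bonds at the saddle point, and where does the transition state stand between the two sides?

The forecaster thought at once of a four-centre exchange between two closed-shell neutral molecules. The forecaster reasoned that two strong sigma bonds would have to give way inside a small ring of reacting atoms, with no catalyst and no polar help at hand. To the forecaster the vinylic bond to H4 was strong and not acidic. The forecaster judged that the bond from N8 to C7 would carry some double-bond character through the carbonyl group, and it thought that the hydroxy group on N8 and the amino group on C7 would weaken that character somewhat. The lone pair on N8 was expected to begin an attack on C4 with help from the pi system of the alkene, and C7 was expected to take up H4. The forecaster assumed that these effects would soften the barrier only slightly, and a very large barrier was what it expected.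

On the position of the transition state the forecaster argued from the balance of the two sides. It reasoned that a conjugated urea linkage would be given up, while an enamine-type linkage and an amide that keeps its own conjugation would be won. The forecaster concluded that the transition state should look neither clearly like the reactants nor clearly like the products. For the geometry the forecaster pictured H4 between its two carbon atoms, with a considerably stretched bond to C4. The forecaster thought that N8 would have to bridge C7 and C4 at once, and it expected N8-C4 to stand beyond a normal single bond.

What the drawn structures fix is this. In the reactants H4 sits on C4 of the alkene, the carbon that also bears the methyl group, and N8 carries a methyl group, a hydroxy group and the carbonyl carbon C7. In the products N8 is bonded to C4 and the former H4 is bonded to C7. Two bonds form, C7-H4 and N8-C4. Two bonds break, C4-H4 and N8-C7. At the transition state the reacting atoms H4, C4, N8 and C7 make up a ring of four atoms.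

The energies are electronic energies at B3LYP-D3/TZVP in the gas phase, each side as the set optimised it, each molecule on its own: the energies and the saddle point come from the RGD1 data set, which assigned the saddle point to this reaction with a trained classifier and reports no path followed from it at a DFT level. Ours are the bond orders (Wiberg, IAO basis) and the IAO charges, at B3LYP-D3(BJ)/def2-SVP on the set's geometries.

The geometry comes before the energies, beginning with the new bond to nitrogen. The optimised saddle point has an N8-C4 distance of 1.62 Å at the transition state. For this bond, the forecast of 1.60 Å for N8-C4 was 0.02 Å too short, which counts as a hit. The bond from C4 to the migrating hydrogen is taken next, and the same structure shows a C4-H4 distance of 1.26 Å. The forecast of 1.45 Å for C4-H4 was 0.19 Å too long. The remaining two sides of the ring are a C7-H4 distance of 1.70 Å and an N8-C7 distance of 1.64 Å.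

The bond orders say how far each bond has changed in this one picture. For the two forming bonds, N8-C4 has made 65% of its change in bond order, and C7-H4 has made 24% of its change in bond order. For the two breaking bonds, C4-H4 has made 36% of its change in bond order, and N8-C7 has made 36% of its change in bond order. Over the whole ring, on average the four forming and breaking bonds stand at 40% of their change in bond order. As to where the saddle point stands between the two sides, the blind forecast that the transition state would be central holds: the transition state is central.

The energies close the answer. The balance of the two sides is a reaction energy of 9.7 kcal/mol. The back reaction faces a 75.1 kcal/mol reverse barrier above the separate products. In the forward direction the calculation finds a barrier above the separate reactants that comes to 84.9 kcal/mol. On this height, the blind forecast of 88.0 kcal/mol for the barrier was 3.1 kcal/mol too high.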